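In `c1cc([C:3]2=[CH:7][C@H:4]([B:1]3OCCO3)[CH:2]=[CH:9]2)co1>>c1cc([C:3]2=[CH:9][C@@H:2]([B:1]3OCCO3)[CH:4]=[CH:7]2)co1`, B1-C2 has to form and B1-C4 has to break. Reading the drawing: the five-membered carbon ring runs C4, C7, C3, C9, C2 and back to C4. C3 bears the furan ring. On the left, B1 is bonded to C4, the one ring carbon with no double bond, and B1 also belongs to a second five-membered ring, made of boron, two oxygens and two carbons. C2 and C4 are directly bonded in both drawings. On the right, B1 is bonded to C2. The ring's bonds have to change as well: C4-C7 rises to a double bond, C9-C3 rises to a double bond, C2-C9 drops to a single bond, and C3-C7 drops to a single bond.

As drawn, from left to right, this step is a [1,5]-sigmatropic shift of a boryl group around a cyclopentadiene ring. The two sides of this step are mirror images of one molecule, which a drawing without stereo marks does not show: the step is degenerate.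

The saddle point and the minima on both sides were optimised at B3LYP-D3(BJ)/def2-SVP in gas phase, and every other level in these notes is a single point on those geometries. Two questions to keep open. How high is the barrier for B1 to get from C4 over to C2? And how far does that number differ from one level to the next?

Unless something else is named, an energy here is an electronic energy at B3LYP-D3(BJ)/def2-SVP in the gas phase and a barrier is counted from the reactant at its lowest located minimum. Starting from the geometry's own level, the step has a barrier of 14.3 kcal/mol in electronic energy above the reactant at its lowest located minimum at B3LYP-D3(BJ)/def2-SVP in the gas phase. Going through the others one at a time, the step comes out with a barrier of 14.7 kcal/mol in electronic energy above the reactant at its lowest located minimum at B3LYP/def2-SVP//B3LYP-D3(BJ)/def2-SVP in the gas phase. On the other basis set, the step has a barrier of 14.9 kcal/mol in electronic energy above the reactant at its lowest located minimum at B3LYP-D3(BJ)/6-31G(d)//B3LYP-D3(BJ)/def2-SVP in the gas phase. Staying on that basis set with another name in front, the calculation gives a barrier of 12.2 kcal/mol in electronic energy above the reactant at its lowest located minimum at M06-2X/6-31G(d)//B3LYP-D3(BJ)/def2-SVP in the gas phase. Last on my list comes a barrier of 13.6 kcal/mol in electronic energy above the reactant at its lowest located minimum at ωB97X-D/def2-SVP//B3LYP-D3(BJ)/def2-SVP in the gas phase.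

Now the two ends of the step. Starting again from the geometry's own level, the step has a 0.0 kcal/mol reaction energy in electronic energy between the reactant and the product, each at its lowest located minimum at B3LYP-D3(BJ)/def2-SVP in the gas phase. The next level in my order brings a 0.0 kcal/mol reaction energy in electronic energy between the reactant and the product, each at its lowest located minimum at B3LYP/def2-SVP//B3LYP-D3(BJ)/def2-SVP in the gas phase. The two levels on the other basis set carry a 0.0 kcal/mol reaction energy in electronic energy between the reactant and the product, each at its lowest located minimum at B3LYP-D3(BJ)/6-31G(d)//B3LYP-D3(BJ)/def2-SVP in the gas phase and a 0.0 kcal/mol reaction energy in electronic energy between the reactant and the product, each at its lowest located minimum at M06-2X/6-31G(d)//B3LYP-D3(BJ)/def2-SVP in the gas phase. The last level carries a 0.0 kcal/mol reaction energy in electronic energy between the reactant and the product, each at its lowest located minimum at ωB97X-D/def2-SVP//B3LYP-D3(BJ)/def2-SVP in the gas phase.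

Back to the barrier, this time with each level set against the geometry's own, in the same order. For the dispersion term, at B3LYP-D3(BJ)/def2-SVP, in electronic energy, the D3(BJ) dispersion term moves the barrier, counted from the reactant at its lowest located minimum, by 0.4 kcal/mol: the two values count as about the same. On to the other basis set: with B3LYP-D3(BJ)/def2-SVP as the reference, B3LYP-D3(BJ)/6-31G(d)//B3LYP-D3(BJ)/def2-SVP moves the barrier, counted from the reactant at its lowest located minimum, by no more than 0.6 kcal/mol, in electronic energy in the gas phase: the two values count as about the same. Next on that basis set, with B3LYP-D3(BJ)/def2-SVP as the reference, M06-2X/6-31G(d)//B3LYP-D3(BJ)/def2-SVP gives a barrier, counted from the reactant at its lowest located minimum, that is 2.1 kcal/mol lower, in electronic energy in the gas phase. Finally, with B3LYP-D3(BJ)/def2-SVP as the reference, ωB97X-D/def2-SVP//B3LYP-D3(BJ)/def2-SVP moves the barrier, counted from the reactant at its lowest located minimum, by no more than 0.7 kcal/mol, in electronic energy in the gas phase: the two values count as about the same.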